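`C/[CH:9]=[CH:4]/[CH:5]=[CH:6]/C#N.N#C[C:2]#[CH:8]>>C[C@@H:9]1[CH:4]=[CH:5][C@H:6](C#N)[C:2](C#N)=[CH:8]1`

`CO/[CH:6]=[CH:5]/[CH:4]=[CH:9]/C.N#C[C:2]#[CH:8]>>CO[C@@H:6]1[CH:5]=[CH:4][C@H:9](C)[CH:8]=[C:2]1C#N`

Each of the two reactions drawn here, read from left to right, is a Diels-Alder reaction with an alkyne as the dienophile.

The cyano member and the methoxy member share their alkyne, a chain of three carbons with a hydrogen on C8 and a cyano group on C2. The diene in each is a chain of four carbons, C9, C4, C5 and C6, drawn with double bonds at C9-C4 and C5-C6 and with a methyl group on C9. The same two bonds form in both reactions, C9-C8 and C6-C2, and none breaks. C4-C5 rises to a double bond, C9-C4 and C5-C6 each drop to a single bond, and C8-C2, a triple bond in the alkyne, becomes a double bond. The one group that is changed stands on C6: a cyano group in the cyano member, and a methoxy group, bound through its oxygen, in the methoxy member. C6 is itself a reacting atom, one end of the new bond C6-C2. Each product is a six-membered carbon ring with double bonds at C4-C5 and C8-C2. The ring carries the methyl group on C9, the changed group on C6 and a cyano group on C2. C9 and C6 are stereocentres as drawn, and each keeps one hydrogen.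

The zero of both barriers is the separated molecules; no structure is optimised anew in the solvent model: the geometries are the gas-phase ones; the kind of energy and the level stay the same throughout: electronic energy, at B3LYP-D3(BJ)/def2-SVP; two barriers that lie 1.0 kcal/mol or less apart count as too close to call. The cyano member comes to a barrier of 16.3 kcal/mol in the gas phase, the methoxy member to one of 9.3 kcal/mol; the gap is 7.0 kcal/mol, and the lower barrier is the methoxy member's. In a conductor-like polarizable continuum model of acetonitrile the barrier is 14.5 kcal/mol for the cyano member and 8.5 kcal/mol for the methoxy member: the two lie 6.0 kcal/mol apart, and the methoxy member has the lower barrier. With the change of medium the cyano member's barrier moves by -1.8 kcal/mol and the methoxy member's by -0.8 kcal/mol: the gap (the methoxy member's barrier less the cyano member's) goes from -7.0 kcal/mol to -6.0 kcal/mol and so moves by 1.0 kcal/mol. Taking the counted pairs of the class together, 61 pairs of 81 reactions, by size, the median move is 1.3 kcal/mol for a barrier and 0.5 kcal/mol for a gap, and eight gaps of ten move by 0.9 kcal/mol or less; where the gap is called in the gas phase, in 39 pairs, the order holds in the conductor-like model of acetonitrile in 37, turns in none and is too close to call in 2; this pair is among those counted. Where a further pair of the class comes in, the estimate of the gap in the conductor-like model of acetonitrile is the gap in the gas phase, to within 0.9 kcal/mol in eight cases of ten; a barrier by itself moves by 1.3 kcal/mol in the median, at least twice as far as a gap (0.5 kcal/mol); what is counted is what the change of medium does to a pair's gap, not the error of the continuum model. This pair's own move of the gap, 1.0 kcal/mol, lies beyond the 0.9 kcal/mol that covers eight cases of ten; and the order stands: the lower barrier is the methoxy member's in the gas phase and in the conductor-like model of acetonitrile.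

How often such an estimate holds was counted on some computed cases of the class; for further cases it may hold less often.

Outside that comparison, on the same geometries, the more reliable ωB97M-V/def2-TZVP gives gas-phase barriers of 23.1 kcal/mol for the cyano member and 16.7 kcal/mol for the methoxy member.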